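The question is this: for the step `COC(=O)C[C:7]#[N+:3][S-:6].C[C:4](CC(F)(F)F)=[O:1]>>COC(=O)C[C:7]1=[N:3][S:6][O:1][C@:4]1(C)CC(F)(F)F`, how high is the barrier, and how far does that number differ from one level of theory to another on a single set of structures?

Two bonds have to be made, C7-C4 and S6-O1, and no bond has to break outright. C7 and S6 are the two ends of the three-atom chain C7, N3, S6 in `COC(=O)C[C:7]#[N+:3][S-:6]`, where C7 is triple-bonded to N3, N3 carries a formal positive charge and S6 a formal negative one. C7 also carries a methylene group that leads to the ester group. In `C[C:4](=[O:1])CC(F)(F)F`, C4 and O1 are the two atoms of the carbonyl group, and C4 bears a methyl group and a methylene group that ends in the trifluoromethyl group. The product `COC(=O)C[C:7]1=[N:3][S:6][O:1][C@:4]1(C)CC(F)(F)F` holds a five-membered ring of C7, N3, S6, O1 and C4. In that ring C4-O1 drops to a single bond, the triple bond C7-N3 is drawn as a double bond, and both formal charges are gone.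

As drawn, from left to right, this step is a 1,3-dipolar cycloaddition of a nitrile sulfide to a carbonyl group. This way round is one of two ways in which these two partners could add; calculation alone does not settle which way such partners take in an experiment.

The saddle point and the minima on both sides were optimised at B3LYP-D3(BJ)/def2-SVP in the gas phase, and every other level below is a single point on those structures. Three things stay open. How high does the saddle point stand above the separated molecules? What is the energy of the product against the reactants? What becomes of these numbers when the level changes on the same structures?

Unless something else is named, an energy here is an electronic energy at B3LYP-D3(BJ)/def2-SVP in the gas phase and a barrier is counted from the separated molecules. For the saddle point of this step the calculation gives a barrier that comes to 12.5 kcal/mol above the separated molecules, in electronic energy at B3LYP-D3(BJ)/def2-SVP in the gas phase. The step as a whole comes out at a reaction energy that comes to -17.5 kcal/mol between the separate, relaxed molecules of the two sides, in electronic energy at B3LYP-D3(BJ)/def2-SVP in the gas phase.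

Keeping the functional of the geometry's level and swapping the basis set, the single point on the same structures returns a barrier that comes to 13.0 kcal/mol above the separated molecules, in electronic energy at B3LYP-D3(BJ)/6-31G(d)//B3LYP-D3(BJ)/def2-SVP in the gas phase. For the step as a whole there is a reaction energy that comes to -18.6 kcal/mol between the separate, relaxed molecules of the two sides, in electronic energy at B3LYP-D3(BJ)/6-31G(d)//B3LYP-D3(BJ)/def2-SVP in the gas phase. Going from B3LYP-D3(BJ)/def2-SVP to B3LYP-D3(BJ)/6-31G(d)//B3LYP-D3(BJ)/def2-SVP, in electronic energy in the gas phase, moves the barrier, counted from the separated molecules, by 0.5 kcal/mol: the two values count as about the same.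

Another functional comes next, with a basis set of its own, and this single point yields a barrier that comes to 21.2 kcal/mol above the separated molecules, in electronic energy at M06-2X/def2-TZVP//B3LYP-D3(BJ)/def2-SVP in the gas phase. The whole step stands at a reaction energy that comes to -21.2 kcal/mol between the separate, relaxed molecules of the two sides, in electronic energy at M06-2X/def2-TZVP//B3LYP-D3(BJ)/def2-SVP in the gas phase. Going from B3LYP-D3(BJ)/def2-SVP to M06-2X/def2-TZVP//B3LYP-D3(BJ)/def2-SVP, in electronic energy in the gas phase, raises the barrier, counted from the separated molecules, by 8.7 kcal/mol.

The remaining level changes both once again, and on these structures it has a barrier that comes to 20.4 kcal/mol above the separated molecules, in electronic energy at ωB97X-D/6-311+G(d,p)//B3LYP-D3(BJ)/def2-SVP in the gas phase. Across the step it has a reaction energy that comes to -16.7 kcal/mol between the separate, relaxed molecules of the two sides, in electronic energy at ωB97X-D/6-311+G(d,p)//B3LYP-D3(BJ)/def2-SVP in the gas phase. Going from B3LYP-D3(BJ)/def2-SVP to ωB97X-D/6-311+G(d,p)//B3LYP-D3(BJ)/def2-SVP, in electronic energy in the gas phase, raises the barrier, counted from the separated molecules, by 7.9 kcal/mol.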